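I read the drawing first: `O=[N+]([O-])[C:8]1=[CH:4][C@H:9]2O[C@@H:7]1[CH:5]=[CH:1]2>>O=[N+]([O-])[C:8]#[CH:4].o1[cH:9][cH:1][cH:5][cH:7]1`.

As drawn, from left to right, this step is a retro-Diels-Alder loss of an alkyne from a 7-oxanorbornadiene to a furan.

The forecaster thought straight away of the cage: the oxygen-bridged part should close up into a furan ring while the bridge leaves as the alkyne. I check the atoms against that. The oxygen bridges C7 and C9. C8 carries the nitro group and is double-bonded to C4. C9 is joined to C4, and C7 is joined to C8. Those are the two bonds that break, C9-C4 and C7-C8. C1 and C5 carry the other drawn double bond of the cage.

How high is the climb? The forecaster reasoned that opening the cage and gaining the furan ring should be the driving forces. It reasoned that the barrier should be low next to that of an unsubstituted carbocyclic cage. It argued that the nitro group should make the alkyne a very good partner for the furan. It expected this to deepen the well of the adduct and to keep the barrier from being trivially small.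

What of the two bonds? The forecaster reasoned that they should break out of step. It thought that partial negative charge and radical character on C8 should be stabilized by conjugation with the nitro group. It expected C4 to be the end of a largely unperturbed triple bond. The forecaster concluded that C7-C8 should be the longer of the two at the transition state, and that C9-C4 should stay closer to a stretched single bond.

And the look of the transition state? The forecaster pictured the furan part as already partly formed, with both bonds roughly midway to separation. It concluded that the transition state should be central.

I turn to the calculation now, geometry first. The transition state has a single imaginary frequency of 466i cm-1. The path has a single stage.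

I take the bond to C4. The optimised structures give a C9-C4 distance of 1.55 Å at the reactant end of the path and a C9-C4 distance of 2.13 Å at the transition state. The forecast of 2.05 Å for C9-C4 is 0.08 Å shorter than the calculated value and counts as a hit.

C7-C8 now. The calculation has a C7-C8 distance of 1.54 Å at the reactant end of the path and a C7-C8 distance of 2.22 Å at the transition state. The forecast of 2.35 Å for C7-C8 is 0.13 Å longer than the calculated value and counts as a hit.

I set the two side by side: C9-C4 at the transition state, 2.13 Å, is shorter than C7-C8, 2.22 Å. The motion across the saddle comes next. Of the stretching of the two breaking bonds in the imaginary mode, C9-C4 makes up 54%.

Now the energy. Barriers are counted from the reactant at its lowest located minimum; unless something else is named they are given in electronic energy, in the gas phase, at B3LYP-D3(BJ)/def2-TZVP//B3LYP-D3(BJ)/def2-SVP. For the whole step I have a reaction energy of 24.5 kcal/mol in electronic energy between the separate, relaxed molecules of the two sides at B3LYP-D3(BJ)/def2-TZVP//B3LYP-D3(BJ)/def2-SVP in the gas phase. For the climb itself, the calculation arrives at a barrier in electronic energy above the reactant at its lowest located minimum at B3LYP-D3(BJ)/def2-TZVP//B3LYP-D3(BJ)/def2-SVP in the gas phase that comes to 38.8 kcal/mol. The blind forecast of 28.0 kcal/mol for the barrier in electronic energy above the reactant at its lowest located minimum at B3LYP-D3(BJ)/def2-TZVP//B3LYP-D3(BJ)/def2-SVP in the gas phase lies 10.8 kcal/mol under the calculated value.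

One question remains, and I answer it with bond orders. Charges are IAO charges and bond orders are Wiberg bond orders in the IAO basis, at B3LYP-D3(BJ)/def2-SVP. The two breaking bonds show a C9-C4 bond order of 0.40 at the transition state and a C7-C8 bond order of 0.31. Around the ring that becomes the furan, the calculation has a C9-C1 bond order of 1.30, a C5-C7 bond order of 1.33 and a C1-C5 bond order of 1.53. The departing pair of carbons shows a C8-C4 bond order of 2.37.

I want the progress of each breaking bond. C9-C4 stands at 59% of its change in bond order, and C7-C8 stands at 68% of its change in bond order. On average the two breaking bonds stand at 63% of their change in bond order. The blind forecast that the transition state would be central does not hold: the transition state is late. With the geometries unchanged, a better level, ωB97M-V/def2-TZVP, gives this step a barrier of 46.9 kcal/mol and a reaction energy of +31.7 kcal/mol.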